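Two reactions to keep side by side: `C=C[N:3]=[N+:7]=[N-:2].CC(=O)O[CH:4]=[C:1](C)C>>C=C[N:3]1[N:7]=[N:2][C@H:4](OC(C)=O)[C:1]1(C)C` and `C=C[N:3]=[N+:7]=[N-:2].C[C:1](C)=[CH:4]C=O>>C=C[N:3]1[N:7]=[N:2][C@H:4](C=O)[C:1]1(C)C`. One class holds both reactions shown: taken from left to right as drawn, either one is a 1,3-dipolar cycloaddition of an azide to an alkene.

Same in both: the left-hand side starts from one and the same azide, with a vinyl group on N3 and the chain N3, N7, N2, a formal plus charge on N7 and a formal minus charge on N2. Its partner in each case is an alkene with a C1-C4 double bond, C1 bearing two methyl groups and C4 bearing one hydrogen and the group that varies. The right-hand side of each is a single molecule, a five-membered ring of N3, N7, N2, C4 and C1, carrying no formal charges. Two bonds form, N3-C1 and N2-C4, the same two in the acetoxy member and the formyl member. No bond between two atoms is gone outright: C1-C4 drops to a single bond, and N3-N7 drops to a single bond. Now the one changed group. The acetoxy member has an acetoxy group, joined through its oxygen; the formyl member has a formyl group, joined through its carbon. In both members and on both sides the group sits on C4, itself an atom whose bonds change: an alkene carbon on the left-hand side, a ring carbon bonded to N2 and C1 on the right-hand side.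

What is compared throughout is the electronic reaction energy in the gas phase; the same structures, those optimised at B3LYP-D3(BJ)/def2-SVP, are used at both levels; a reaction energy is, for both members, the difference between the separate, relaxed molecules of the two sides, left-hand side subtracted from right-hand side; two reaction energies within 1.0 kcal/mol of each other are too close to call; otherwise the more negative one is named as the lower. At M06-2X/def2-TZVP the reaction energy of the acetoxy member is -28.9 kcal/mol and that of the formyl member -24.5 kcal/mol; the acetoxy member's reaction energy is the lower of the two, by 4.4 kcal/mol. Taken at ωB97M-V/def2-TZVP, the reaction energy is -32.6 kcal/mol in the acetoxy member's case and -27.6 kcal/mol in the formyl member's: the acetoxy member is lower in reaction energy by 5.0 kcal/mol. On paper, the formyl member's reaction forwards and the acetoxy member's backwards add up to an exchange, whose energy is the formyl member's reaction energy less the acetoxy member's. Between M06-2X/def2-TZVP and ωB97M-V/def2-TZVP the shifts in reaction energy are -3.7 kcal/mol for the acetoxy member, -3.1 kcal/mol for the formyl member; the difference reads +4.4 kcal/mol at M06-2X/def2-TZVP and +5.0 kcal/mol at ωB97M-V/def2-TZVP and so changes by 0.6 kcal/mol. From 758 reactions of this class 837 pairs were formed and counted: a pair's difference changes by a median of 0.2 kcal/mol, against 3.3 kcal/mol for a reaction energy alone, both as sizes; in eight pairs out of ten the change is 0.4 kcal/mol or less; 538 pairs can be ranked at M06-2X/def2-TZVP, and at ωB97M-V/def2-TZVP the ranking is unchanged in 514, reversed in none and lost, as too close, in 24; the pairs counted for the class include this pair. On a further pair from this class, take the difference as it stands at M06-2X/def2-TZVP and use that value at ωB97M-V/def2-TZVP: eight pairs out of ten stay within 0.4 kcal/mol; the ranking is kept in 514 of 538 ranked pairs; one reaction energy alone shifts by 3.3 kcal/mol in the median, at least double the 0.2 kcal/mol of a difference; agreement between the two settings is counted; the accuracy of either level is a separate matter. This pair's own difference changes by 0.6 kcal/mol between the two settings, outside the rule's 0.4 kcal/mol; at M06-2X/def2-TZVP as at ωB97M-V/def2-TZVP, the lower reaction energy belongs to the acetoxy member.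

How often such an estimate holds was counted on some computed cases of the class; for further cases it may hold less often.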